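Start with the neighbours of the amide bond in `[NH:3]([c:4]1ccc(cc1C(F)(F)F)Br)[C:2](c1c(O)c(cc(C(=O)c2ccc(cc2)Cl)c1)C)=[O:5]`, compound P: the carbonyl carbon C2 carries a ring with a hydroxyl group on the adjacent ring carbon, and that ring also bears a methyl group and a chlorobenzoyl group further out. The nitrogen N3 holds the hydrogen H3 and a ring with a trifluoromethyl group beside C4 and a bromine atom opposite C4. In each the step is a rotation around the carbon-nitrogen bond of an N-aryl amide. In the starting form C4 of compound P stands on the side of O5, and in the final form H3 does. Energies and coordinates were taken from a neural network potential, OrbMol v2. At the top of the barrier C2-N3 of compound P comes to 1.44 Å; it is 1.36 Å in the starting form and 1.37 Å in the final form. N3-C4 of compound P turns as well on the way.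

Now take `c1ccc(nc1)COc1cc[c:8]([C:10]([NH:9][c:7]2c(ccc(c2C)-c2ncc[nH]2)C)=[O:11])cc1`, compound Q, where the ring on N9 has a methyl group on both ring carbons beside C7, with an imidazole ring on the next carbon along. The ring on C10 carries a pyridylmethoxy group opposite C8. In the starting form C7 of compound Q stands on the side of O11, and in the final form H9 does. C10-N9 of compound Q moves from 1.37 Å through 1.44 Å at the top of the barrier to 1.37 Å. The group joined through C7-N9 of compound Q turns as well, and the group joined through C10-C8 of compound Q turns as well.

The last one, `C12(CCNCC2)C[C@@]([C:12](=[O:15])[NH:18][c:16]2cc(OC)ccc2[NH2:17])(S(c2ccc(Oc3ccc(OC(F)(F)F)cc3)cc2)(=O)=[O:13])CC1`, compound R, has no ring directly on its carbonyl carbon's far side in the aromatic sense: C12 joins a carbon of a five-membered ring, and that carbon also bears a sulfonyl group with the oxygen O13 and an aryl ether tail ending in a trifluoromethoxy group. A piperidine ring shares a single spiro carbon with the five-membered ring. On N18 sits a ring with an amino group, which holds H17, on the carbon beside C16, and a methoxy group further round. C16 and H18 of compound R trade places: C16 is on the side of O15 in the starting form, H18 in the final form. C12-N18 of compound R moves from 1.36 Å through 1.43 Å at the top of the barrier to 1.36 Å. The contact H17···O13 of compound R moves from 2.3 Å through 3.9 Å at the top of the barrier to 2.1 Å. The contact H18···O13 of compound R moves from 2.1 Å through 2.7 Å at the top of the barrier to 3.9 Å. A turn about C16-N18 of compound R comes with the motion.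

How, you ask, do the three barriers rank? The zero is the starting form, in gas-phase electronic energy. The first profile climbs to a saddle point 9.5 kcal/mol above the start for compound P. A single starting conformer stands behind each barrier. The end minus the start of compound P comes to 0.7 kcal/mol, and the two count as level. OrbMol v2 mimics ωB97M-V in def2-TZVPD. The second profile brings a climb of 14.8 kcal/mol to the saddle point for compound Q. The step of compound Q ends 1.7 kcal/mol above its start. The third profile carries a 19.9 kcal/mol barrier for compound R. One transition state was computed per molecule, and others may exist. The end of compound R lies 7.6 kcal/mol above the start. The barriers rise in the order compound P, compound Q, compound R. Keep the drawings beside that order: a chlorobenzoyl group, a pyridine ring and a piperidine ring all sit on the outer parts of these amides. These molecules differ in more than the groups beside the axis.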